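`CC(C)([N+](=O)[O-])[C:8]#[CH:1].C[S:5][OH:3]>>CC(C)([N+](=O)[O-])/[CH:8]=[CH:1]/[S@@:5](C)=[O:3]`

`CC(C)(c1cccc(Cl)c1)[C:8]#[CH:1].C[S:5][OH:3]>>CC(C)(c1cccc(Cl)c1)/[CH:8]=[CH:1]/[S@:5](C)=[O:3]`

Each of the two reactions drawn here, read from left to right, is a syn addition of a sulfenic acid to an alkyne over five centres, giving the vinyl sulfoxide.

What stays the same in both reactions is the sulfenic acid and the alkyne end that it adds to. In the sulfenic acid, S5 carries a methyl group and is bonded to O3, and O3 carries H3. Each alkyne is terminal: C1 bears a hydrogen, and C8 is bonded to a saturated carbon that carries two methyl groups and one further group. In the nitro member and the 3-chlorophenyl member alike, two bonds form and one breaks: C8-H3 forms, C1-S5 forms, and O3-H3 breaks. C8-C1 is drawn triple in the alkyne and double in the product, and S5-O3 is drawn single in the sulfenic acid and double in the product. The one group that is changed is the third substituent on the saturated carbon. The nitro member has a nitro group there, bonded through its nitrogen; the 3-chlorophenyl member has a benzene ring bonded through one ring carbon, with chlorine at a meta position. The saturated carbon stands between this group and C8, so the group is further off, two bonds from C8 and three from C1. Each product is a vinyl sulfoxide: C1 bears S5, which keeps its methyl group and O3, and C8 bears the former H3 and the saturated carbon. S5 and the saturated carbon are drawn trans across C8-C1.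

No lower barrier is named where the two lie within 1.0 kcal/mol; the energies in both media rest on the geometries optimised in the gas phase; both members' barriers are counted from the separated molecules; all barriers here are electronic energies from one level, B3LYP-D3(BJ)/def2-SVP.

The nitro member's barrier stands at 5.4 kcal/mol and the 3-chlorophenyl member's at 8.5 kcal/mol in the gas phase; the gap is 3.1 kcal/mol, and the lower barrier is the nitro member's.

The barriers in a conductor-like polarizable continuum model of acetonitrile are 8.1 kcal/mol for the nitro member and 11.3 kcal/mol for the 3-chlorophenyl member: the two lie 3.2 kcal/mol apart, and the nitro member has the lower barrier.

The change from the gas phase to the conductor-like model of acetonitrile moves the nitro member's barrier by +2.7 kcal/mol and the 3-chlorophenyl member's by +2.8 kcal/mol; the 3-chlorophenyl member's barrier less the nitro member's makes a gap of +3.1 kcal/mol before the change and of +3.2 kcal/mol after, a move of 0.1 kcal/mol.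

Taking the counted pairs of the class together, 212 pairs of 169 reactions, a single barrier moves by a median of 2.8 kcal/mol, the gap of a pair by a median of 0.3 kcal/mol, signs left aside; eight of ten gaps keep within 0.8 kcal/mol; where the gap is called in the gas phase, in 99 pairs, the order holds in the conductor-like model of acetonitrile in 84, turns in none and is too close to call in 15; the count holds this pair too.

With a further pair of the class in view, carry the gap over from the gas phase to the conductor-like model of acetonitrile unchanged and allow 0.8 kcal/mol, which covers eight cases of ten; the barriers themselves move at least twice as far: 2.8 kcal/mol in the median against 0.3 kcal/mol; these numbers are on the change of medium alone, not on how true the continuum model is.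

This pair's gap moves by 0.1 kcal/mol, within the 0.8 kcal/mol that eight of ten keep; and the order stands: the lower barrier is the nitro member's in the gas phase and in the conductor-like model of acetonitrile.

How often such an estimate holds was counted on some computed cases of the class; for further cases it may hold less often.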